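The ring of atoms in which the bonds change has five members at the saddle point, and the reaction as drawn names them: `C=C/[CH:4]=[N+:8](/C)[O-:6].COC[N:9]=[CH2:7]>>C=C[C@H:4]1[N:8](C)[O:6][CH2:7][N:9]1COC`. The step drawn here, read from left to right, is a 1,3-dipolar cycloaddition of a nitrone to an imine.

One reactant, `C=C/[CH:4]=[N+:8](/C)[O-:6]`, is the nitrone. Its reacting part is a chain of three atoms, C4, N8 and O6. C4 is joined to N8 by a double bond, N8 carries the formal positive charge, and O6 carries the formal negative charge and has no other neighbour. The other reactant, `COC[N:9]=[CH2:7]`, is the imine, whose reacting part is the double bond between N9 and C7.

The groups on these atoms can be read off the drawing. C4 bears one hydrogen and a vinyl group, and the carbon-carbon double bond of that group stands next to the reacting carbon. N8 bears a methyl group. C7 is a methylene end and bears two hydrogens. N9 bears a methoxymethyl group, whose methylene carbon is joined to N9 and whose ether oxygen carries a methyl group.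

Two bonds form. C4-N9 joins the carbon end of the nitrone to the nitrogen of the imine, and O6-C7 joins the oxygen end of the nitrone to the methylene carbon of the imine. C4-N8 drops to a single bond, and N9-C7 drops to a single bond. N8-O6 is drawn as a single bond on both sides of the arrow. No bond is drawn as breaking, and the vinyl group and the methoxymethyl group are drawn unchanged.

The product is `C=C[C@H:4]1[N:8](C)[O:6][CH2:7][N:9]1COC`, a neutral ring with no formal charge left on N8 or O6. Around the ring the atoms run C4, N8, O6, C7, N9 and back to C4. N9 is therefore bonded to both ring carbons and still carries the methoxymethyl group, and C7 stands between O6 and N9. C4 stands between N8 and N9, keeps its hydrogen and its vinyl group, and is the one stereocentre drawn in the product. The path followed here runs through the exo transition state.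

At B3LYP-D3(BJ)/def2-SVP in the gas phase: electronic energies, counted from the complex of the two partners; a bond's progress is the share made of its change in Wiberg bond order between the path's two ends. 22.0 kcal/mol up to the saddle point, -6.7 kcal/mol from end to end of the path. The saddle point has C4-N9 at 2.14 Å (bond order 0.36) and O6-C7 at 1.83 Å (bond order 0.54). 47%: so far, on the mean, the two forming bonds have come at the saddle point; over 70 steps of the class, computed alike, the median is 44%, and the middle eight tenths run from 41% to 47%: this step lies at the upper edge of that span, within a point of its end. These steps split at their median reaction energy, -11.9 kcal/mol: the more downhill half has its saddle points at a median of 43%, the other half at 45%: in this class the bonds have come less far at the saddle points of the more downhill steps; this step is of the less downhill half. Three classes computed alike, in the order of their median reaction energies, each with that median and with the median of how far the bonds have come at its saddle points: 88 steps of the kind an allylboration of an aldehyde: -35.9 kcal/mol, 38%; this step's own class, 70 steps: -11.9 kcal/mol, 44%; 509 steps of the kind a Cope rearrangement: -2.0 kcal/mol, 49%. Eight of ten or more of the steps of this step's class keep within 3 points of its median; allow for as much on a next step of the class; less far the more downhill that next step is.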